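Start with the groups on the reacting atoms, read straight off the drawing: `Cl[C:1]#[N+:5][O-:6].C[C:4](c1ncco1)=[O:9]>>C[C@:4]1(c2ncco2)[O:6][N:5]=[C:1](Cl)[O:9]1`. The step drawn here, read from left to right, is a 1,3-dipolar cycloaddition of a nitrile oxide to a carbonyl group. The left-hand partner, `[O-:6][N+:5]#[C:1]Cl`, is a three-atom chain with a chlorine on C1: C1 is triply bonded to N5, and N5 is bonded to O6. N5 carries the formal plus charge and O6 the formal minus charge. The other partner, `C[C:4](=[O:9])c1ncco1`, is a ketone: C4 is doubly bonded to O9 and carries a methyl group and an oxazole ring, attached through the ring carbon between the ring nitrogen and the ring oxygen. The right-hand side is one molecule, `C[C@:4]1(c2ncco2)[O:6][N:5]=[C:1](Cl)[O:9]1`, with a five-membered ring made of C4, O6, N5, C1 and O9, and with no formal charges. Two bonds are new: C1-O9 forms, between the chlorine-bearing carbon and the carbonyl oxygen, and O6-C4 forms, between the charged oxygen and the carbonyl carbon. No bond is gone outright. C1-N5 drops to a double bond, and O9-C4 drops to a single bond. C4 now bears four different groups, and the drawing gives it one configuration. By reaction energy is meant the difference between the separate, relaxed molecules of the two sides; both levels are run on one set of geometries, from B3LYP-D3(BJ)/def2-SVP; the energies are electronic, in the gas phase. From B3LYP-D3(BJ)/def2-SVP to B3LYP-D3(BJ)/def2-TZVP this step's reaction energy goes from -35.7 kcal/mol to -32.0 kcal/mol; that is a shift of +3.7 kcal/mol. For this class (73 counted steps), the median shift is +3.9 kcal/mol, with eight of ten between +2.8 kcal/mol and +4.9 kcal/mol; this step, one of those counted, lies inside that span. With a further step of this class in hand, add 3.9 kcal/mol to its reaction energy at B3LYP-D3(BJ)/def2-SVP to estimate the one at B3LYP-D3(BJ)/def2-TZVP, give or take 1.1 kcal/mol, as far as that span reaches from the median; that margin is on the change of level alone. Worked on this step, -35.7 kcal/mol plus 3.9 kcal/mol makes -31.8 kcal/mol; at B3LYP-D3(BJ)/def2-TZVP the calculation gives -32.0 kcal/mol; the two values lie 0.2 kcal/mol apart, inside the margin. This step's reaction energy is better taken from ωB97M-V/def2-TZVP, which on the same geometries gives -44.8 kcal/mol.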